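On seeing the two structures, the forecaster thought of a cycloaddition in which a four-carbon diene unit adds across a carbon-oxygen double bond. The drawn reaction is `CC[C:6]([C:5](C)=[CH2:9])=[CH2:7].[CH2:1]=[O:8]>>CC[C:6]1=[C:5](C)[CH2:9][O:8][CH2:1][CH2:7]1`. Partner A is `[CH2:9]=[C:5](C)[C:6](=[CH2:7])CC`, which bears C5, C6, C7 and C9, and partner B is `[CH2:1]=[O:8]`, which bears C1 and O8. In the diene the methyl group stands on C5 and the ethyl group on C6, while C7 and C9 are the two methylene ends. C7-C1 forms and C9-O8 forms, so a six-membered ring with one oxygen atom closes. In the drawn product C6-C5 rises to a double bond, and C7-C6, C5-C9 and C1-O8 each drop to a single bond.

The forecaster reasoned that a carbonyl compound without any further group would be a reluctant partner for a diene. It reasoned that the two alkyl groups would push electrons only weakly toward the diene, so the electronic bias was expected to be slight. The forecaster thought that these groups would help the diene somewhat to reach its reactive arrangement, and it thought that they would also lift its occupied orbital a little. The barrier was therefore expected to lie above that of a cycloaddition with an activated partner. As to geometry, the forecaster argued that the carbonyl carbon should be the electrophilic end and that the diene terminus would attack there. The carbon-carbon contact was thus expected to be the tighter of the two at the saddle point. The forecaster pictured the lone pairs on oxygen as repelling the incoming methylene end, so the carbon-oxygen contact was expected to remain the longer one. The forecaster judged that the exchange of two pi bonds for two sigma bonds should release energy. The forming bonds were expected to be still stretched beyond their final lengths, and the guess for the position of the saddle point was central.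

The optimised saddle point is characterised by a single imaginary frequency of 556i cm-1. Its geometry has C7-C1 at 2.00 Å at the transition state, against C7-C1 at 1.52 Å at the product end of the path. For this carbon-carbon contact, the blind forecast of 2.12 Å for C7-C1 at the transition state is 0.12 Å longer than the calculated value and counts as a hit. The other contact is found with C9-O8 at 2.11 Å, and the finished ring has C9-O8 at 1.41 Å at the product end of the path. The blind forecast of 2.50 Å for C9-O8 at the transition state is 0.39 Å longer than the calculated value.

Distances alone do not say how much bonding has developed, and the electronic analysis is needed for that; bond orders are Wiberg bond orders in the IAO basis and charges are IAO charges, at B3LYP-D3(BJ)/def2-SVP. Within that analysis the bond order of C9-O8 at the transition state, 0.31, is smaller than that of C7-C1, 0.50. Expressed as progress, C7-C1 has made 49% of its change in bond order at the transition state, and C9-O8 has made 32% of its change in bond order. The motion along the reaction coordinate can be divided between the two contacts: of the stretching of the two forming bonds in the imaginary mode, C7-C1 makes up 70%. Over both of them, the two forming bonds have made 40% of their change in bond order on average at the transition state. On the question of where the saddle point lies between the two sides, the blind forecast that the transition state would be central holds: the saddle point is central.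

The flow of electrons between the molecules is the next item, and here partner A has given up 0.23 e of charge at the transition state. The frontier orbitals give the corresponding comparison: the gap from the HOMO of partner B to the LUMO of partner A at B3LYP-D3(BJ)/def2-SVP, 7.0 eV, is larger than the gap from the HOMO of partner A to the LUMO of partner B at B3LYP-D3(BJ)/def2-SVP, 5.1 eV.

There remains the energy, for which a convention has to be fixed: unless something else is named, an energy here is an electronic energy at ωB97X-D/def2-SVP on geometries from B3LYP-D3(BJ)/def2-SVP in the gas phase, and a barrier is counted from the separated molecules. The overall change is a reaction energy of -38.4 kcal/mol in electronic energy between the separate, relaxed molecules of the two sides at ωB97X-D/def2-SVP//B3LYP-D3(BJ)/def2-SVP in the gas phase. A decomposition of the climb is available at the level of the geometries, where the 24.5 kcal/mol of electronic energy to distort partner A, the 11.7 kcal/mol of electronic energy to distort partner B and the electronic interaction energy of -19.5 kcal/mol between them add up to the barrier of 16.7 kcal/mol in electronic energy above the separated molecules at B3LYP-D3(BJ)/def2-SVP in the gas phase. The treatment of the surroundings was varied as well, and going from the gas phase to the SMD (solvation model based on density) continuum model of acetonitrile at B3LYP-D3(BJ)/def2-SVP, in electronic energy, moves the barrier, counted from the separated molecules, by 1.0 kcal/mol, which counts as about the same. With a larger basis the same structures yield a barrier in electronic energy above the separated molecules at ωB97X-D/def2-TZVP//B3LYP-D3(BJ)/def2-SVP in the gas phase that comes to 22.7 kcal/mol. At the reference level of this discussion the calculation gives a barrier in electronic energy above the separated molecules at ωB97X-D/def2-SVP//B3LYP-D3(BJ)/def2-SVP in the gas phase that comes to 20.3 kcal/mol. Set against that number, the blind forecast of 27.0 kcal/mol for the barrier in electronic energy above the separated molecules at ωB97X-D/def2-SVP//B3LYP-D3(BJ)/def2-SVP in the gas phase lies 6.7 kcal/mol over the calculated value.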